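`C#CCC[NH:5][CH:8]=O`

Four atoms carry every change in this step: H8, C8, N5 and H5, and at the saddle point these reacting atoms close into a ring of four. The starting molecule, `C#CCC[NH:5][CH:8]=O`, is a formamide whose nitrogen N5 bears a butynyl chain and the hydrogen H5, while the formyl carbon C8 bears H8 and the carbonyl oxygen. Written with labels, the step is `C#CCC[NH:5][CH:8]=O>>[H][H].C#CCC[N:5]=[C:8]=O`. The two hydrogens sit on neighbouring atoms. C8-H8 breaks, N5-H5 breaks, and H8-H5 forms as the new bond of the hydrogen molecule `[H][H]`. What remains of the amide is `C#CCC[N:5]=[C:8]=O`, in which C8-N5 rises to a double bond. The alkyne end of the chain is drawn the same on both sides of the arrow and takes no part in the list of changing bonds.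

The saddle point and the minima on either side of it were optimised at B3LYP-D3(BJ)/def2-SVP in the gas phase; each of the remaining levels enters as a single point on those structures. That arrangement leaves several things open. How high is the barrier for expelling a hydrogen molecule through this ring at the level that supplied the geometries? What do the other three levels make of the same saddle point? How far does each of them stand from the starting value, and in which direction? And what does the dispersion term contribute?

A convention comes before any energy: unless something else is named, an energy here is an electronic energy at B3LYP-D3(BJ)/def2-SVP in the gas phase, and a barrier is counted from the minimum at the reactant end of the path.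

For the barriers, keeping the structures of the saddle point and of the minima on both sides as B3LYP-D3(BJ)/def2-SVP gave them, the barrier in electronic energy above the minimum at the reactant end of the path in the gas phase is 83.4 kcal/mol at B3LYP-D3(BJ)/def2-SVP, 83.7 kcal/mol at B3LYP/def2-SVP, 87.8 kcal/mol at M06-2X/def2-TZVP and 86.2 kcal/mol at ωB97M-V/def2-TZVP.

The reaction energies deserve a paragraph of their own, as they refer to the two minima and leave the saddle point aside. The level of the geometries yields a reaction energy in electronic energy between the minima at the two ends of the path at B3LYP-D3(BJ)/def2-SVP in the gas phase that comes to 25.6 kcal/mol. With the dispersion term removed, the calculation has a reaction energy in electronic energy between the minima at the two ends of the path at B3LYP/def2-SVP//B3LYP-D3(BJ)/def2-SVP in the gas phase that comes to 25.0 kcal/mol. The third level in the series returns a reaction energy in electronic energy between the minima at the two ends of the path at M06-2X/def2-TZVP//B3LYP-D3(BJ)/def2-SVP in the gas phase that comes to 25.8 kcal/mol. The fourth comes out with a reaction energy in electronic energy between the minima at the two ends of the path at ωB97M-V/def2-TZVP//B3LYP-D3(BJ)/def2-SVP in the gas phase that comes to 27.0 kcal/mol.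

The shifts of the barrier can now be taken in the same order of levels. As for the dispersion term, at B3LYP-D3(BJ)/def2-SVP, in electronic energy, the D3(BJ) dispersion term moves the barrier, counted from the minimum at the reactant end of the path, by 0.3 kcal/mol, which counts as about the same. Next in the series, set against B3LYP-D3(BJ)/def2-SVP, M06-2X/def2-TZVP//B3LYP-D3(BJ)/def2-SVP raises the barrier, counted from the minimum at the reactant end of the path, by 4.4 kcal/mol, both in electronic energy in the gas phase. What is shown here concerns this one saddle point and these four levels only, and for the remaining level, set against B3LYP-D3(BJ)/def2-SVP, ωB97M-V/def2-TZVP//B3LYP-D3(BJ)/def2-SVP raises the barrier, counted from the minimum at the reactant end of the path, by 2.8 kcal/mol, both in electronic energy in the gas phase.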